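`C/[CH:5]=[C:7](/N)[CH2:9][C:1](N)=O`

Exam question: what has to happen at C1-C5 and C9-C1 in `C/[CH:5]=[C:7](/N)[CH2:9][C:1](N)=O>>C[C@H:5]([C:1](N)=O)[C:7](N)=[CH2:9]`, and how far is the barrier of this step corrected? This step is classed by the bonds that change in it: a carbon-carbon bond forms, a carbon-carbon bond breaks, a carbon-carbon single bond becomes a double bond and a carbon-carbon double bond becomes a single bond; the other members are steps that start from one molecule, taken from two public data sets and computed anew, that share this pattern. In the steps of one class the same bonds change and the same ones share an atom; the members have at most 10 non-hydrogen atoms. C1-C5 has to form and C9-C1 has to break. The reactant, `C/[CH:5]=[C:7](/N)[CH2:9][C:1](N)=O`, is an open chain of five carbons with a primary amide group at one end. C1 is the carbonyl carbon of that group: it bears a doubly bonded oxygen and an amino group, and its third bond runs to C9, a methylene carbon. C9 is bonded in turn to C7, which carries an amino group and is doubly bonded to C5. C5 bears one hydrogen and a methyl group, and as drawn this methyl group and the amino group on C7 lie on opposite sides of the double bond. C7 and C5 thus make up an enamine unit, and C9 links it to the amide group. C9-C7 rises to a double bond and C7-C5 drops to a single bond. The reacting atoms C1, C5, C7 and C9 form a ring of four atoms at the saddle point. In the product, `[CH2:9]=[C:7](N)[C@H:5](C)[C:1](N)=O`, C5 is a stereocentre that bears the amide group, its methyl group and one hydrogen, and C7 carries its amino group on a new double bond to the methylene end C9. The two barriers told here count from the minimum at the reactant end of the path; in this class one molecule passes through the saddle point; all at B3LYP-D3(BJ)/def2-SVP, geometries and harmonic frequencies too, as an ideal gas at 298.15 K and 1 atm. From electronic to Gibbs free energy a barrier adds three changes: zero-point energy, thermal enthalpy, and entropy times minus the temperature. The electronic barrier of this step, 67.6 kcal/mol, becomes 67.2 kcal/mol in free energy: the correction amounts to -0.4 kcal/mol. Among 812 steps of this class the correction runs from -3.8 kcal/mol to -0.1 kcal/mol in four cases of five, with -2.1 kcal/mol as its median; the step told here lies inside that range. To estimate a further step of this class, take 2.1 kcal/mol off its electronic barrier and expect to be within 2.0 kcal/mol, as for at least four in five counted steps. 67.6 kcal/mol less 2.1 kcal/mol leaves 65.5 kcal/mol; computed: 67.2 kcal/mol; the gap, 1.7 kcal/mol, lies inside the margin.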